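`C[C:8]1(C)[CH:7]=[CH:4][C:3](CC#N)=[CH:6][S:1]1>>C[C:8](C)=[CH:7]/[CH:4]=[C:3](/CC#N)[CH:6]=[S:1]`

`CC[C:3]1=[CH:6][S:1][C:8](C)(C)[CH:7]=[CH:4]1>>CC/[C:3]([CH:6]=[S:1])=[CH:4]/[CH:7]=[C:8](C)C`

Taken from left to right as drawn, each of the two reactions is a six-electron ring opening of a 2H-thiopyran, in which the bond from sulfur to the saturated ring carbon breaks, to an open-chain thiocarbonyl compound with a cis middle double bond.

The cyanomethyl member carries a cyanomethyl group on C3, and the ethyl member carries an ethyl group on C3; that group is the one difference between the two reactions. The left-hand side of each reaction is a six-membered ring of five carbon atoms and one sulfur atom. Going round this ring, the atoms are S1, C6, C3, C4, C7 and C8, with double bonds at C3-C6 and C7-C4 and with two methyl groups on C8. The right-hand side of each reaction is an open chain, with the thiocarbonyl group at its C6 end and the two methyl groups on C8 at its other end. In both members S1-C8 breaks, and the ring is gone. S1-C6 rises to a double bond, as do C4-C3 and C8-C7. C3-C6 drops to a single bond, and so does C7-C4. The varied group stands on C3 on both sides, and C3 is itself an atom whose bonds change, being an end of both C3-C6 and C4-C3. On each side C3 lies two bonds from S1 and three bonds from C8.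

Lower means more negative or less positive, and a lower member is named only where the two differ by more than 1.0 kcal/mol; gas phase and electronic energy are common to the four reaction energies; either member's reaction energy is a difference between the reactant and the product, each at its lowest located minimum: right-hand side less left-hand side; the four numbers rest on the structures optimised at B3LYP-D3(BJ)/def2-SVP.

The reaction energies at B3LYP-D3(BJ)/def2-SVP are 8.5 kcal/mol (the cyanomethyl member) and 10.5 kcal/mol (the ethyl member): the cyanomethyl member is lower in reaction energy by 2.0 kcal/mol.

The cyanomethyl member has a reaction energy of 8.3 kcal/mol at B3LYP-D3(BJ)/def2-TZVP, the ethyl member one of 10.3 kcal/mol: a difference of 2.0 kcal/mol, and the cyanomethyl member lies lower.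

Run the ethyl member's reaction forwards and the cyanomethyl member's backwards, on paper: the energy of that exchange is the ethyl member's reaction energy less the cyanomethyl member's.

The cyanomethyl member's reaction energy shifts by -0.2 kcal/mol between B3LYP-D3(BJ)/def2-SVP and B3LYP-D3(BJ)/def2-TZVP; the ethyl member's shifts by -0.2 kcal/mol; the difference is +2.0 kcal/mol both times: unchanged to the tenth.

The count for this class covers 263 pairs built from 242 reactions: by size, reaction energies shift by 0.6 kcal/mol in the median and differences change by 0.4 kcal/mol; eight in ten differences change by no more than 0.7 kcal/mol; for the 222 pairs that can be ranked at B3LYP-D3(BJ)/def2-SVP, the ranking at B3LYP-D3(BJ)/def2-TZVP is the same in 216, reversed in none and too close to call in 6; the pairs counted for the class include this pair.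

If a further pair from the class is to be judged, take the difference as it stands at B3LYP-D3(BJ)/def2-SVP and use that value at B3LYP-D3(BJ)/def2-TZVP: eight pairs out of ten stay within 0.7 kcal/mol; in 216 of the 222 ranked pairs the lower member stays the same; one reaction energy alone shifts by 0.6 kcal/mol in the median, more than the 0.4 kcal/mol of a difference but short of double; the counts compare one setting with the other and give no verdict on either level.

The rule holds exactly here: the difference is the same to the tenth at both settings; at B3LYP-D3(BJ)/def2-SVP as at B3LYP-D3(BJ)/def2-TZVP, the lower reaction energy belongs to the cyanomethyl member.

How often such an estimate holds was counted on some computed cases of the class; for further cases it may hold less often.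

The reaction energies are better taken from ωB97M-V/def2-TZVP, which on the same geometries gives +15.1 kcal/mol for the cyanomethyl member and +17.5 kcal/mol for the ethyl member.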